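The two bonds to make in `C[C:5](=[O:8])[CH:10]=[C:2]=[O:3].C1CC1[C:9]#[CH:4]>>C[c:5]1[o:8][cH:4][c:9](C2CC2)[c:2](=[O:3])[cH:10]1` are O8-C4 and C2-C9, and what has to give way is bond order in O8-C5, C10-C2 and C4-C9. The step drawn here, read from left to right, is a [4+2] cycloaddition of an alpha-oxoketene with an alkyne to a 4H-pyran-4-one. The alpha-oxoketene `C[C:5](=[O:8])[CH:10]=[C:2]=[O:3]` has a methyl group on C5, the carbonyl carbon that holds O8, and C5 is joined by a single bond to C10. C10 carries one hydrogen and is double-bonded to C2, the ketene carbon, which is bonded to C10 and O3 alone. The alkyne `C1CC1[C:9]#[CH:4]` has a terminal carbon, C4, with one hydrogen on it. Its internal carbon, C9, carries the cyclopropyl group, attached through one carbon of that three-membered ring. The alpha-oxoketene supplies four ring atoms, O8, C5, C10 and C2, and the alkyne supplies the two others, C4 and C9. O8-C5 drops to a single bond, C5-C10 rises to a double bond, C10-C2 drops to a single bond, and C4-C9 goes from triple to double. In the six-membered ring of `C[c:5]1[o:8][cH:4][c:9](C2CC2)[c:2](=[O:3])[cH:10]1`, O3 stands outside the ring on C2. As its zero a barrier has the separated molecules; the structures are the gas-phase ones throughout, and a solvent model is laid on them in single-point calculations; the level is B3LYP-D3(BJ)/def2-SVP throughout, and the kind of energy is electronic. This step's barrier is 16.3 kcal/mol in the gas phase and 18.1 kcal/mol in a conductor-like polarizable continuum model of toluene, and the shift is +1.8 kcal/mol. In the class as counted, 277 steps, the shifts centre on a median of +1.4 kcal/mol, with eight of ten inside +0.8 kcal/mol to +1.8 kcal/mol; this step is one of the counted; it lies at the upper edge of that span. For a further step that belongs to this class, to get the barrier in the conductor-like model of toluene, add 1.4 kcal/mol to the one in the gas phase, plus or minus 0.6 kcal/mol, the span's greatest distance from the median; the margin speaks of the shift alone and leaves open whether the continuum model is right. Worked through for this step, 16.3 kcal/mol plus 1.4 kcal/mol equals 17.7 kcal/mol, while the conductor-like model of toluene gives 18.1 kcal/mol, so that 0.4 kcal/mol lies between the two, inside the margin; with nothing added the gap would be 1.8 kcal/mol. On the same geometries the more reliable ωB97M-V/def2-TZVP gives this step a gas-phase barrier of 24.7 kcal/mol.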